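`Cl[C:3]([CH:4]=[C:7]=[O:5])=[O:6].FC(F)(F)[C:1]#[CH:2]>>FC(F)(F)[c:1]1[o:6][c:3](Cl)[cH:4][c:7](=[O:5])[cH:2]1`

`Cl[C:3]([CH:4]=[C:7]=[O:5])=[O:6].C[Si](C)(C)[C:1]#[CH:2]>>C[Si](C)(C)[c:1]1[o:6][c:3](Cl)[cH:4][c:7](=[O:5])[cH:2]1`

Each of the two reactions drawn here, read from left to right, is a [4+2] cycloaddition of an alpha-oxoketene with an alkyne to a 4H-pyran-4-one.

Both the trifluoromethyl member and the trimethylsilyl member start from the same alpha-oxoketene, `[O:5]=[C:7]=[CH:4][C:3](=[O:6])Cl`, a chain of the three carbons C3, C4 and C7. C3 carries chlorine and the carbonyl oxygen O6, C4 carries one hydrogen, and C7 is the ketene carbon, doubly bonded to C4 and to O5. The four atoms O6, C3, C4 and C7 enter the ring, and the alkyne supplies C1 and C2. In both members two bonds form, O6-C1 and C7-C2, so a six-membered ring closes through O6, C3, C4, C7, C2 and C1. In that ring O6-C3 and C4-C7 drop to single bonds, and C3-C4 rises to a double bond. C1-C2, a triple bond in the alkyne, is a double bond in the ring. The one group that is changed sits on C1, an atom that gains a bond, while C2 carries hydrogen in both alkynes. In the trifluoromethyl member, `[CH:2]#[C:1]C(F)(F)F`, that group is bonded through its carbon; in the trimethylsilyl member, `[CH:2]#[C:1][Si](C)(C)C`, through its silicon. The products are `[O:5]=[c:7]1[cH:4][c:3](Cl)[o:6][c:1](C(F)(F)F)[cH:2]1` and `C[Si](C)(C)[c:1]1[cH:2][c:7](=[O:5])[cH:4][c:3](Cl)[o:6]1`: O5 is the ring ketone oxygen on C7, and O6 lies between C3, with its chlorine, and C1, with the changed group.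

The geometries come from the gas phase for both media; the zero of both barriers is the separated molecules; all barriers here are electronic energies from one level, B3LYP-D3(BJ)/def2-SVP; a gap is called only where it is larger than 1.0 kcal/mol.

In the gas phase, the trifluoromethyl member has a barrier of 18.9 kcal/mol and the trimethylsilyl member one of 11.7 kcal/mol; between the two lies a gap of 7.2 kcal/mol, the trimethylsilyl member being the lower.

In a conductor-like polarizable continuum model of toluene the barrier is 20.2 kcal/mol for the trifluoromethyl member and 12.8 kcal/mol for the trimethylsilyl member; between the two lies a gap of 7.4 kcal/mol, the trimethylsilyl member being the lower.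

Going from the gas phase to the conductor-like model of toluene, the barrier of the trifluoromethyl member moves by +1.3 kcal/mol, that of the trimethylsilyl member by +1.1 kcal/mol; with its sign, as the trimethylsilyl member's barrier less the trifluoromethyl member's, the gap reads -7.2 kcal/mol and then -7.4 kcal/mol: a move of 0.2 kcal/mol.

Taking the counted pairs of the class together, 301 pairs of 218 reactions, a barrier's move has a median size of 1.4 kcal/mol, a gap's move one of 0.2 kcal/mol, and eight of ten gaps move by no more than 0.4 kcal/mol; the order that is called in the gas phase, in 196 pairs, stands in the conductor-like model of toluene in 181, is turned round in none and is too close to call in 15; the count takes in this pair too.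

When a further pair of the class is taken up, take the gap in the gas phase as the estimate of the gap in the conductor-like model of toluene, usually to within 0.4 kcal/mol; against a gap's 0.2 kcal/mol, a barrier's own median move is 1.4 kcal/mol: twice as much or more; what is counted is what the change of medium does to a pair's gap, not the error of the continuum model.

With 0.2 kcal/mol, the move of this pair's gap lies within the allowance of 0.4 kcal/mol; and the order stands: the lower barrier is the trimethylsilyl member's in the gas phase and in the conductor-like model of toluene.

How often such an estimate holds was counted on some computed cases of the class; for further cases it may hold less often.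

On the same geometries the more reliable ωB97M-V/def2-TZVP gives gas-phase barriers of 26.4 kcal/mol for the trifluoromethyl member and 20.4 kcal/mol for the trimethylsilyl member.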